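`[H]/N=[CH:4]\[C@H:8](C)/[C:6](C)=[N:7]/C`

Notes to self on this shift. C8 carries a hydrogen, a methyl group and the imine carbon C4, and it is bonded to C6. C6 carries a methyl group and is double-bonded to N7, which has a methyl group of its own. C4 holds a hydrogen and a double bond to a nitrogen that bears a hydrogen. As drawn: `[H]/N=[CH:4]\[C@H:8](C)/[C:6](C)=[N:7]/C>>[H]/N=[CH:4]\[N:7](C)/[C:6](C)=[CH:8]\C`. On the right, N7 carries C4, its methyl group and C6, while C6 and C8 keep their methyl groups. So C4 moves from C8 to N7: C4-N7 forms, C8-C4 breaks, C8-C6 rises to a double bond and C6-N7 drops to a single bond. The reacting atoms C4, C8, C6 and N7 make up a ring of four atoms at the transition state.

From the structures one would expect an awkward four-membered crossing and a costly climb. The forecaster thought the methyl groups would leave that basic cost in place. The forecaster reasoned that C8-C4 would have to stretch before C4 could lean over to N7. The forecaster concluded that the cut of C8-C4 would come first and that C4-N7 would form second. It expected one concerted passage with no intermediate. The forecaster expected only a modest release of energy, so the transition state should sit central.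

Now the calculation. What follows is electronic energy at B3LYP-D3(BJ)/def2-SVP in the gas phase wherever nothing else is named, with each barrier counted from the minimum at the reactant end of the path. The charges are IAO charges and the bond orders are of Wiberg's kind, in the IAO basis.

How many stages does the path run in? The blind forecast that the path would run in one stage holds: the path has a single stage.

Where does the transition state lie? The transition state lies at 40% of the stretch of the path in which the bonds change. Look at C4-N7 and C8-C4 there: 40% into the stretch of the path in which the bonds change, the electronic energy at B3LYP-D3(BJ)/def2-SVP in the gas phase stands at 51.3 kcal/mol above the minimum at the reactant end of the path; C4-N7 is 1.57 Å long (bond order 0.76), C8-C4 is 1.87 Å long (0.58). As for its place on the path, the blind forecast that the transition state would be central holds: judged by how far the bond changes have come, the transition state is central.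

How high is the climb? The calculation has a 51.3 kcal/mol barrier in electronic energy above the minimum at the reactant end of the path at B3LYP-D3(BJ)/def2-SVP in the gas phase. Beside it stands a 53.2 kcal/mol barrier in electronic energy above the minimum at the reactant end of the path at ωB97M-V/def2-TZVP//B3LYP-D3(BJ)/def2-SVP in the gas phase. On the height: the blind forecast of 34.0 kcal/mol for the barrier in electronic energy above the minimum at the reactant end of the path at B3LYP-D3(BJ)/def2-SVP in the gas phase came out 17.3 kcal/mol too low.

Do C4-N7 and C8-C4 change together or one after the other? C4-N7 is half changed at 33% of the stretch of the path in which the bonds change, and C8-C4 is half changed at 44% of that stretch. At the transition state, C8-C4 is less advanced than C4-N7. The blind forecast that C8-C4 would change before C4-N7 along the path has the numbers leaning against it: they put C4-N7 ahead, though not by enough on every measure for a firm call.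

Next stop for C4-N7 and C8-C4: 100% into the stretch of the path in which the bonds change, the electronic energy at B3LYP-D3(BJ)/def2-SVP in the gas phase stands at 8.6 kcal/mol above the minimum at the reactant end of the path; C4-N7 is 1.41 Å long (bond order 1.05), C8-C4 is 2.71 Å long (0.03).

At 100% of that stretch the path is not yet at its end: the energy there lies 14.3 kcal/mol above the minimum at the product end of the path. Overall the calculation has a reaction energy in electronic energy between the minima at the two ends of the path at B3LYP-D3(BJ)/def2-SVP in the gas phase that comes to -5.7 kcal/mol.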